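`CS[C:7](=[S:1])[O:9][c:8]1ccccc1C(=O)N(C)C>>CS[C:7]([S:1][c:8]1ccccc1C(=O)N(C)C)=[O:9]`

`CS[C:7](=[S:1])[O:9][c:8]1ccccc1-c1ccc(Br)cc1>>CS[C:7]([S:1][c:8]1ccccc1-c1ccc(Br)cc1)=[O:9]`

One class holds both reactions shown: taken from left to right as drawn, either one is a 1,3 shift of an aryl group from oxygen to sulfur in O-aryl thiono compounds.

Single change between the two structures: the substituent on the ring carbon next to C8, a dimethylcarbamoyl group in the dimethylcarbamoyl member and a 4-bromophenyl group in the 4-bromophenyl member. One description of the reacting atoms does for both members. Left-hand side: ring carbon C8 carries O9, O9 is singly bonded to C7, and C7 is doubly bonded to S1, a thiocarbonyl sulfur with no bond to the ring. Right-hand side: C8 carries S1, S1 is singly bonded to C7, and C7 is doubly bonded to O9, a carbonyl oxygen with no bond to the ring. Bond bookkeeping: C8-S1 forms and C8-O9 breaks. At C7, O9-C7 rises to a double bond and C7-S1 drops to a single bond. Now the position of the changed group. It stands on neither of the atoms whose bonds change; it stands directly next to C8, on the neighbouring ring carbon, on the left-hand side and on the right-hand side alike. In the dimethylcarbamoyl member it is attached through its carbonyl carbon, and its nitrogen carries two methyl groups. In the 4-bromophenyl member it is attached through a carbon of the second ring, and the bromine stands opposite that attachment point.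

Structures are not part of the comparison: reactants and products are those optimised at B3LYP-D3(BJ)/def2-SVP for both levels; which member has the lower, that is the more negative, reaction energy is said only for differences above 1.0 kcal/mol; what is compared throughout is the electronic reaction energy in the gas phase; for both members the reaction energy is taken between the reactant and the product, each at its lowest located minimum, right-hand side less left-hand side.

For the reaction energy at B3LYP-D3(BJ)/def2-SVP the calculation returns -10.0 kcal/mol for the dimethylcarbamoyl member and -12.8 kcal/mol for the 4-bromophenyl member; the 4-bromophenyl member's reaction energy is the lower of the two, by 2.8 kcal/mol.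

At B3LYP-D3(BJ)/def2-TZVP, -12.2 kcal/mol is computed as the reaction energy of the dimethylcarbamoyl member, -14.8 kcal/mol as that of the 4-bromophenyl member: the 4-bromophenyl member is lower in reaction energy by 2.6 kcal/mol.

The difference, the 4-bromophenyl member's reaction energy less the dimethylcarbamoyl member's, is what a formal exchange would cost or give: the 4-bromophenyl member's reaction forwards together with the dimethylcarbamoyl member's backwards.

From B3LYP-D3(BJ)/def2-SVP to B3LYP-D3(BJ)/def2-TZVP, -2.2 kcal/mol is the shift of the dimethylcarbamoyl member's reaction energy and -2.0 kcal/mol that of the 4-bromophenyl member's; that takes the difference from -2.8 kcal/mol to -2.6 kcal/mol: a change of 0.2 kcal/mol.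

The count for this class covers 160 pairs built from 145 reactions: signs aside, the median is 2.4 kcal/mol for a reaction energy's shift and 0.1 kcal/mol for a difference's change, and 0.4 kcal/mol bounds the change in eight pairs out of ten; a lower member is named at B3LYP-D3(BJ)/def2-SVP in 60 pairs; at B3LYP-D3(BJ)/def2-TZVP that member stays lower in 51, gives way in none, and the call is too close in 9; this pair is one of the pairs counted for the class.

Looking ahead to the next pair of this class, the difference at B3LYP-D3(BJ)/def2-TZVP can be put equal to the one at B3LYP-D3(BJ)/def2-SVP, a rule that is off by 0.4 kcal/mol or less eight times out of ten; of the 60 ranked pairs the ranking survives in 51; a difference changes by 0.1 kcal/mol in the median, a reaction energy on its own shifts by 2.4 kcal/mol: at least twice as much; agreement between the two settings is counted; the accuracy of either level is a separate matter.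

In this pair the difference changes by 0.2 kcal/mol, within the rule's 0.4 kcal/mol; the ranking is the same both times: the 4-bromophenyl member lies lower at B3LYP-D3(BJ)/def2-SVP and at B3LYP-D3(BJ)/def2-TZVP.

How often such an estimate holds was counted on some computed cases of the class; for further cases it may hold less often.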